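Start with the groups on and next to the reacting atoms in `C[c:8]1[cH:2][cH:3]c(=O)o[cH:7]1.COB(OC)[C:9]#[CH:1]>>COB(OC)[C:9]1=[CH:1][C@H:3]2C(=O)O[C@@H:7]1[C:8](C)=[CH:2]2`. As drawn, from left to right, this step is a Diels-Alder reaction of a 2-pyrone with an alkyne. The pyrone is a six-membered ring of five carbons and one oxygen. C3 bears one hydrogen and stands next to the ring carbonyl carbon. C7 also bears one hydrogen and stands next to the ring oxygen. On the other side of the ring, C2 and C8 link these two atoms: C2 carries a hydrogen and C8 carries the methyl group, so the methyl group stands on the neighbour of C7. The alkyne has a free end: C1 bears one hydrogen, while C9 bears a boron atom with two methoxy groups.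

Two bonds form. C3-C1 joins the hydrogen-bearing alkyne carbon to the pyrone carbon next to the carbonyl group. C7-C9 joins the boron-bearing alkyne carbon to the pyrone carbon next to the ring oxygen. Within the pyrone, C2-C8 rises to a double bond, C3-C2 drops to a single bond, and C8-C7 drops to a single bond. The triple bond C1-C9 becomes a double bond. No bond breaks in the step as drawn, and the ring oxygen and the carbonyl carbon keep all their bonds.

The product has a new six-membered carbon ring made of C3, C1, C9, C7, C8 and C2, and the carbonyl carbon and ring oxygen now form a bridge between C3 and C7. Each of these two bridgehead atoms bears one hydrogen and has four single bonds. C9 bears the boron atom on the new double bond to C1, and C8 bears the methyl group on the double bond to C2.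

In this class two molecules meet at the saddle point; level, geometries and harmonic frequencies: B3LYP-D3(BJ)/def2-SVP; ideal gases, 298.15 K, 1 atm each; barriers count from the separated molecules. The Gibbs free energy of activation is the electronic barrier plus the changes in zero-point energy and thermal enthalpy, plus the entropy term, which is minus the temperature times the change in entropy. This reaction's barrier: 14.0 kcal/mol in electronic energy, 28.2 kcal/mol in free energy; the correction is +14.2 kcal/mol. By itself the entropy term is +13.7 kcal/mol: two molecules that moved freely are one unit at the saddle point, and that motion is now vibration. Over 157 counted reactions of the class: a median of +13.5 kcal/mol, +12.4 kcal/mol to +14.8 kcal/mol for four in five; here it lies inside that range. For a further reaction of the class: its electronic barrier plus 13.5 kcal/mol, margin 1.3 kcal/mol: enough in at least four of five counted reactions. 14.0 kcal/mol plus 13.5 kcal/mol makes 27.5 kcal/mol; computed: 28.2 kcal/mol; the gap, 0.7 kcal/mol, lies inside the margin.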